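`C[C@@H:8]1O[C:5](N)=[CH:1][C:7]1=[O:2]`

Four atoms carry this step at the saddle point: C8, C5, C1 and C7 make up the ring in which the bonds change. The starting material is `C[C@@H:8]1O[C:5](N)=[CH:1][C:7]1=[O:2]`, a five-membered ring holding one oxygen, with a methyl group on C8, an amino group on C5 and a carbonyl group at C7. C8 is bonded to C7 on one side and to the ring oxygen on the other, and that same oxygen is bonded to C5.

In the step C8-C7 breaks and C8-C5 forms. C8, the oxygen and C5 are then joined to one another, so a three-membered ring closes. C5 keeps its amino group, and C5-C1 drops to a single bond. Set free from C8, C7 stays attached to C1 and O2 alone, and C7-C1 rises to a double bond. The result is `C[C@@H:8]1O[C@@:5]1(N)[CH:1]=[C:7]=[O:2]`, with a chain of C1, C7 and O2 hanging from C5.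

All geometries come from B3LYP-D3(BJ)/def2-SVP: the saddle point and the minima on both sides of it. Every other level is a single point on those structures. How high is the climb to the saddle point? How much does that figure move when the level changes? And where does the product end up against the starting material?

A word on bookkeeping comes before the energies: unless something else is named, an energy here is an electronic energy at B3LYP-D3(BJ)/def2-SVP in the gas phase, and a barrier is counted from the minimum at the reactant end of the path.

For the climb, on the geometries optimised at B3LYP-D3(BJ)/def2-SVP, the saddle point's and those of the minima on both sides, the barrier in electronic energy above the minimum at the reactant end of the path in the gas phase comes to 76.6 kcal/mol at B3LYP-D3(BJ)/def2-SVP, 76.7 kcal/mol at B3LYP/def2-SVP, 75.8 kcal/mol at M06-2X/def2-TZVP and 76.6 kcal/mol at ωB97M-V/def2-TZVP.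

Now the reaction energies, in the same order of levels. The geometry's own level yields a reaction energy in electronic energy between the minima at the two ends of the path at B3LYP-D3(BJ)/def2-SVP in the gas phase that comes to 48.1 kcal/mol. With the dispersion term left out, the result is a reaction energy in electronic energy between the minima at the two ends of the path at B3LYP/def2-SVP//B3LYP-D3(BJ)/def2-SVP in the gas phase that comes to 47.6 kcal/mol. Next comes a reaction energy in electronic energy between the minima at the two ends of the path at M06-2X/def2-TZVP//B3LYP-D3(BJ)/def2-SVP in the gas phase that comes to 42.6 kcal/mol. The fourth level returns a reaction energy in electronic energy between the minima at the two ends of the path at ωB97M-V/def2-TZVP//B3LYP-D3(BJ)/def2-SVP in the gas phase that comes to 44.1 kcal/mol.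

That leaves the shifts of the barrier. As for dispersion, at B3LYP-D3(BJ)/def2-SVP, in electronic energy, the D3(BJ) dispersion term moves the barrier, counted from the minimum at the reactant end of the path, by 0.1 kcal/mol, which counts as about the same. Set against B3LYP-D3(BJ)/def2-SVP, M06-2X/def2-TZVP//B3LYP-D3(BJ)/def2-SVP moves the barrier, counted from the minimum at the reactant end of the path, by 0.8 kcal/mol, which counts as about the same, both in electronic energy in the gas phase. Set against B3LYP-D3(BJ)/def2-SVP, ωB97M-V/def2-TZVP//B3LYP-D3(BJ)/def2-SVP moves the barrier, counted from the minimum at the reactant end of the path, by 0.0 kcal/mol, which counts as about the same, both in electronic energy in the gas phase.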